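Notes to self on the bromide exchange at a benzylic carbon. What the forecaster could see: the drawn reaction `[Br-:1].Fc1ccc([CH2:9][Br:5])cc1>>Fc1ccc([CH2:9][Br:1])cc1.[Br-:5]`, the two bonds that change, the level and the medium. What it could see nothing of: any calculated length, bond order or energy.

From the drawing alone: a bromide ion meets a benzyl bromide that carries a fluorine at the para position of the ring. Br1-C9 forms and C9-Br5 breaks, and the products are the same two species as the reactants, only with the bromines swapped. For naming, partner A is `[Br-]`, which bears Br1, and partner B is `Fc1ccc(CBr)cc1`, which bears Br5 and C9.

The forecaster reasoned that the incoming bromide would approach C9 from the side opposite the leaving one. It reasoned that identical entering and leaving groups should make the saddle point symmetric, so it expected two equal partial bonds and a central position. On the barrier, the forecaster argued that the ring next to C9 could spread charge at the saddle point and should make the climb easier than for a plain primary alkyl bromide. The forecaster judged that the remote fluorine would change little. It thought that bromide should be both a good nucleophile and a good leaving group. The forecaster assumed that counting from the complex would leave only the intrinsic climb. For the lengths, the forecaster pictured each partial bond as a normal carbon-bromine bond stretched by a fixed fraction, and it expected the same value for both.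

Now the calculation, geometry to begin with. The starting bond is C9-Br5 at 2.02 Å at the reactant end of the path. The optimised saddle point has Br1-C9 at 2.72 Å at the transition state. For this forming bond, the forecast of 2.45 Å for Br1-C9 was 0.27 Å too short. The other partial bond is C9-Br5 at 2.71 Å. The forecast of 2.45 Å for C9-Br5 was 0.26 Å too short. The saddle point carries a single imaginary frequency of 208i cm-1, and within that mode Br1-C9 makes up 50% of the stretching of the two forming and breaking bonds in the imaginary mode.

Next question: how far have the bonds come? A convention is needed here: by bond order is meant the Wiberg bond order in the IAO basis, by charge the IAO charge, at B3LYP-D3(BJ)/ma-def2-SVP (with p functions on hydrogen). The structure shows a Br1-C9 bond order of 0.31 at the transition state and a C9-Br5 bond order of 0.32. Averaged over both, the two forming and breaking bonds have made 50% of their change in bond order on average. As to where the saddle point lies, the blind forecast that the transition state would be central holds: the saddle point is central.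

Where does the charge sit? The attacking atom starts as Br1 with a charge of -0.99 e at the reactant end of the path and becomes Br1 with a charge of -0.73 e at the transition state. The leaving atom goes from Br5 with a charge of -0.16 e at the reactant end of the path to Br5 with a charge of -0.73 e at the transition state.

Energies come at the end. The convention: what follows is electronic energy at ωB97M-V/def2-TZVP on geometries from B3LYP-D3(BJ)/ma-def2-SVP (with p functions on hydrogen) in a conductor-like polarizable continuum model of acetonitrile wherever nothing else is named, with each barrier counted from the complex of the two partners; the geometries were optimised in that medium too. Between the two ends the path has a 0.0 kcal/mol reaction energy in electronic energy between the minima at the two ends of the path at ωB97M-V/def2-TZVP//B3LYP-D3(BJ)/ma-def2-SVP (with p functions on hydrogen) in a conductor-like polarizable continuum model of acetonitrile. What does the climb cost in terms of the two partners? Here the 0.0 kcal/mol of electronic energy to distort partner A, the 16.0 kcal/mol of electronic energy to distort partner B and the electronic interaction energy of -7.0 kcal/mol between them add up to the barrier of 9.0 kcal/mol in electronic energy above the separated molecules at B3LYP-D3(BJ)/ma-def2-SVP (with p functions on hydrogen) in a conductor-like polarizable continuum model of acetonitrile. Other functionals on the same structures are worth keeping in view; one of them yields a barrier in electronic energy above the complex of the two partners at PBE0-D3(BJ)/def2-TZVP//B3LYP-D3(BJ)/ma-def2-SVP (with p functions on hydrogen) in a conductor-like polarizable continuum model of acetonitrile that comes to 14.4 kcal/mol. The number to remember is a barrier in electronic energy above the complex of the two partners at ωB97M-V/def2-TZVP//B3LYP-D3(BJ)/ma-def2-SVP (with p functions on hydrogen) in a conductor-like polarizable continuum model of acetonitrile that comes to 17.1 kcal/mol. Against that number, the blind forecast of 14.0 kcal/mol for the barrier in electronic energy above the complex of the two partners at ωB97M-V/def2-TZVP//B3LYP-D3(BJ)/ma-def2-SVP (with p functions on hydrogen) in a conductor-like polarizable continuum model of acetonitrile was 3.1 kcal/mol too low.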